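I start with the drawing: `C/[CH:7]=[N:1]\N.C[N:6](C)[C:9]#N>>C[C@@H:7]([N:1](N)[C:9]#N)[N:6](C)C`. C7 carries a methyl group and a hydrogen, and a double bond ties it to N1. N1 carries an amino group. On the other partner, N6 carries two methyl groups and is bonded to C9, the carbon of the cyano group. Now I read across the arrow. N6-C7 forms, C9-N1 forms, N6-C9 breaks, and C7-N1 drops to a single bond. So the dimethylamino group ends up on C7 and the cyano group ends up on N1. At the saddle point the reacting atoms form a ring of four atoms.

The saddle point and the minima on both sides were optimised at B3LYP-D3(BJ)/def2-SVP, and I keep those structures. Every other level is a single point on them. Three questions are open. How high is this saddle point at the geometry's own level? What does each other level give for it? How far does each of those numbers stand from the first?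

What follows is electronic energy at B3LYP-D3(BJ)/def2-SVP in the gas phase wherever nothing else is named, with each barrier counted from the separated molecules. The climb to the saddle point comes out as a barrier of 47.2 kcal/mol in electronic energy above the separated molecules at B3LYP-D3(BJ)/def2-SVP in the gas phase.

Now the other levels, one at a time. I take the one that keeps the basis set and leaves out the dispersion term. Here the calculation gives a barrier of 54.5 kcal/mol in electronic energy above the separated molecules at B3LYP/def2-SVP//B3LYP-D3(BJ)/def2-SVP in the gas phase. Two levels remain, each with another functional and another basis set. I commit to them in turn. The first yields a barrier of 53.3 kcal/mol in electronic energy above the separated molecules at M06-2X/def2-TZVP//B3LYP-D3(BJ)/def2-SVP in the gas phase. The second yields a barrier of 51.6 kcal/mol in electronic energy above the separated molecules at ωB97M-V/def2-TZVP//B3LYP-D3(BJ)/def2-SVP in the gas phase.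

Now the shifts, in the same order. What does the dispersion term do at this saddle point? At B3LYP-D3(BJ)/def2-SVP, in electronic energy, the D3(BJ) dispersion term lowers the barrier, counted from the separated molecules, by 7.4 kcal/mol. I turn to the first of the remaining two levels. Going from B3LYP-D3(BJ)/def2-SVP to M06-2X/def2-TZVP//B3LYP-D3(BJ)/def2-SVP, in electronic energy in the gas phase, raises the barrier, counted from the separated molecules, by 6.1 kcal/mol. One shift is still open. Going from B3LYP-D3(BJ)/def2-SVP to ωB97M-V/def2-TZVP//B3LYP-D3(BJ)/def2-SVP, in electronic energy in the gas phase, raises the barrier, counted from the separated molecules, by 4.4 kcal/mol.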